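`COC[C:1]1=[CH:4][C@H:7](c2ccccc2)[S:3](=O)(=O)[CH2:9]1>>COC[C:1](/[CH:4]=[CH:7]/c1ccccc1)=[CH2:9].O=[S:3]=O`

`CO[C:1]1=[CH:4][C@H:7](c2ccccc2)[S:3](=O)(=O)[CH2:9]1>>CO[C:1](/[CH:4]=[CH:7]/c1ccccc1)=[CH2:9].O=[S:3]=O`

As drawn, from left to right, either reaction is a cheletropic loss of sulfur dioxide from a 3-sulfolene to a diene.

One group on C1 separates the two reactants: the methoxymethyl member carries a methoxymethyl group there, and the methoxy member carries a methoxy group. In the methoxy member the oxygen of that group is bonded directly to C1; in the methoxymethyl member a methylene carbon stands between the oxygen and C1. Every other part of the two drawings is the same. Each reactant is a five-membered cyclic sulfone with one carbon-carbon double bond in its ring. In the labelled ring, C1 is double-bonded to C4, C4 is joined to C7, C7 carries a phenyl group and is a stereocentre, and S3 bears two oxygens and links C7 to the methylene carbon C9, which closes the ring at C1. In both members two bonds break, C7-S3 and C9-S3. C7-C4 rises to a double bond, C1-C9 rises to a double bond, and C4-C1 drops to a single bond. The changed group therefore stands on C1, an atom with no bond to S3, next to C9, which loses its bond to S3. Its own attachment to C1 stays intact. The products of each member are sulfur dioxide, holding S3 and its two oxygens, and an open-chain diene with a terminal methylene at C9, the changed group still on C1, and the phenyl group on C7 across a trans double bond.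

The zero of both barriers is the reactant at its lowest located minimum; two barriers that lie 1.0 kcal/mol or less apart count as too close to call; all barriers here are electronic energies from one level, B3LYP-D3(BJ)/def2-SVP; each structure is the one optimised in the gas phase, with the solvent model added by a single-point calculation.

In the gas phase, the methoxymethyl member has a barrier of 15.2 kcal/mol and the methoxy member one of 17.0 kcal/mol, a gap of 1.8 kcal/mol with the methoxymethyl member as the lower.

For the methoxymethyl member the barrier in a conductor-like polarizable continuum model of acetonitrile is 15.9 kcal/mol, for the methoxy member it is 16.2 kcal/mol; the gap, 0.3 kcal/mol, is too close to call.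

The change from the gas phase to the conductor-like model of acetonitrile moves the methoxymethyl member's barrier by +0.7 kcal/mol and the methoxy member's by -0.8 kcal/mol; the gap, the methoxy member's barrier less the methoxymethyl member's, goes from +1.8 kcal/mol to +0.3 kcal/mol: a move of 1.5 kcal/mol.

Across 397 counted pairs of 293 reactions in this class, the same change of medium moves a barrier by 0.9 kcal/mol in the median and a pair's gap by 0.7 kcal/mol, sizes without sign; eight of ten gaps move by 1.5 kcal/mol or less; among the 225 pairs with a called gap in the gas phase the order is the same in the conductor-like model of acetonitrile for 173, the other way round for 1 and too close to call for 51; the count takes in this pair too.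

With a further pair of the class in view, the gap in the gas phase carries over to the conductor-like model of acetonitrile as it is, within 1.5 kcal/mol in eight cases of ten; a single barrier moves further, though by less than twice as much: 0.9 kcal/mol in the median against 0.7 kcal/mol; none of these numbers says how accurate the continuum model is.

This pair's own move of the gap, 1.5 kcal/mol, lies within the 1.5 kcal/mol that covers eight cases of ten; the order of the two is called in the gas phase and too close to call in the conductor-like model of acetonitrile.

How often such an estimate holds was counted on some computed cases of the class; for further cases it may hold less often.

B3LYP-D3(BJ)/def2-SVP puts the gas-phase barriers too low: on the same geometries ωB97M-V/def2-TZVP gives 29.0 kcal/mol for the methoxymethyl member and 29.9 kcal/mol for the methoxy member.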